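`FC(F)(F)[C:1]#[N+:3][O-:8].C/[CH:7]=[CH:6]\Cl`

The trifluoromethyl group sits on C1 of trifluoroacetonitrile oxide, `FC(F)(F)[C:1]#[N+:3][O-:8]`, and it is the one substituent on that carbon. As drawn, C1 is triple-bonded to N3, which carries a formal positive charge; N3 is singly bonded to O8, which carries a formal negative charge and has no other neighbour. The second molecule, `C/[CH:7]=[CH:6]\Cl`, is a chloropropene whose double bond joins C7 and C6. C7 bears a methyl group and one hydrogen, and C6 bears a chlorine atom and one hydrogen. The methyl group and the chlorine atom stand on the same side of the double bond. The reaction as a whole reads `FC(F)(F)[C:1]#[N+:3][O-:8].C/[CH:7]=[CH:6]\Cl>>C[C@@H:7]1[C:1](C(F)(F)F)=[N:3][O:8][C@@H:6]1Cl`. Two bonds form: C1-C7, between the carbon with the trifluoromethyl group and the carbon with the methyl group, and O8-C6, between the oxygen and the carbon with the chlorine atom. In the same step, C1-N3 drops to a double bond and C7-C6 drops to a single bond. Every atom of both molecules stays in the one product, `C[C@@H:7]1[C:1](C(F)(F)F)=[N:3][O:8][C@@H:6]1Cl`. This product is a ring of five atoms, a dihydroisoxazole, and its formal charges are gone. Going round the ring, the atoms run C1, N3, O8, C6, C7 and back to C1. The trifluoromethyl group stays on C1, now the ring carbon double-bonded to N3. The methyl group stays on C7, which lies between C1 and C6. The chlorine atom stays on C6, which now also carries the ring oxygen O8. C6 and C7 each keep their hydrogen, and both are drawn as stereocentres.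

For this reaction's class there is a card, counted over 43 reactions that we computed ourselves; as drawn, each is a 1,3-dipolar cycloaddition of a nitrile oxide to an alkene, and each has a path that joins its two ends; all of them pair a nitrile oxide with a (Z)-1,2-disubstituted alkene, and vary in the group on the nitrile oxide's carbon and in the (Z) group across the double bond from the methyl group. At ωB97M-V/def2-TZVP//B3LYP-D3(BJ)/def2-SVP in the gas phase, all energies are electronic; a barrier counts from the separated molecules. The card's median barrier is 10.3 kcal/mol, and eight of ten of its barriers lie between 7.0 kcal/mol and 14.9 kcal/mol. As an estimate for a member left out, the median of the others has a mean absolute error of 2.7 kcal/mol; for 37% of the members it lies within two kcal/mol. The card's estimate for this reaction, made without it, comes to 10.2 kcal/mol. Computed for this reaction itself, the barrier is 13.9 kcal/mol. This barrier lies inside the span in which eight of ten of the card's barriers lie. At 3.7 kcal/mol too low, the estimate's miss is larger than the card's mean error of 2.7 kcal/mol. At the saddle point, for C1-C7 the card's middle eight tenths run from 2.18 Å to 2.34 Å, the card's estimate is 2.25 Å, the calculated length 2.18 Å; for O8-C6 the card's middle eight tenths run from 2.32 Å to 2.65 Å, the card's estimate is 2.47 Å, the calculated length 2.48 Å. Judged by how far the bond changes have come, the transition state is early.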